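Across this step every bond stays in place, and start and end are drawn alike, with the same atoms joined in the same order on either side. Here are two cases for you to look at together. The first is `CC(=O)c1n[n:3][n:1](-[c:7]2[cH:2]nn(-c3ccccc3)c(=O)[c:5]2C(C)C)[c:6]1[CH3:8]`, compound P, and the second is `C[CH:13]([n:17]1[c:12](-[c:16]2[c:14]([NH:11]CC3=NCCN3)ccc[cH:15]2)[n:10]c[n:21]1)[CH3:18]`, compound Q. In each the step is a rotation around the bond linking two aromatic rings, by way of the flat form. In compound P a triazole carries an acetyl group and a methyl group, and its nitrogen N1 is joined to C7 of a pyridazinone, whose ring holds a carbonyl beside C5 and a phenyl group on the nitrogen next to that carbonyl. In compound Q a triazole is joined through its carbon C12 to C16 of a benzene ring. The neural network potential OrbMol v2 gave both energies and geometries. At the moving part the two drawings share a plan: a triazole at one end of the bond, a ring carbon at the other, and a pair of ring atoms flanking each end. They part on the triazole atom that sits on the axis, a nitrogen in compound P and a carbon in compound Q. The molecules differ in more than the groups next to the axis.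

Take compound P first. Around N1-C7 of compound P, N3 is bare, C6 bears a methyl group, C2 bears a hydrogen and C5 bears a branched alkyl carbon. In the flat form of compound P C6 lines up with C2, and N3 with C5. Where C6 of compound P passes C2, the nearest approach is H8···H2 at 2.00 Å. H8 belongs to the methyl group on C6, and H2 sits on C2. The twist of one ring against the other of compound P reads 5° at the saddle, against about 70° in the first minimum and about 70° in the second minimum. The zero is the starting minimum, in gas-phase electronic energy. The climb tops out at a saddle point 11.7 kcal/mol above the start for compound P. A single starting conformer stands behind each barrier. The end minus the start of compound P is 0.1 kcal/mol, too little to call one the lower.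

Now the second drawing, where the benzene ring carries a secondary amine on C14. Around C12-C16 of compound Q, N17 bears a branched alkyl carbon, N10 is bare, C14 bears a nitrogen substituent and C15 bears a hydrogen. Here N17 holds an isopropyl group through C13, and N11 holds H11 and a methylene link to an imidazoline ring. In the flat form of compound Q N17 lines up with C15, and N10 with C14. Where N17 of compound Q passes C15, the nearest approach is H13···H15 at 1.79 Å. H13 is the hydrogen on C13, and H15 sits on C15. Where N10 of compound Q passes C14, N10···H11 closes to 1.83 Å at the transition state. At the saddle point the twist about C12-C16 of compound Q comes to 3°; it is about 50° in the first minimum and about 45° in the second minimum. The torsion N17-C12-C16-C14 of compound Q measures 176° at the transition state. In the first minimum C12-C16 of compound Q is 1.47 Å, at the saddle point 1.48 Å, in the second minimum 1.47 Å. The group joined through C13-N17 of compound Q turns as well. C18 is one of the two methyl carbons on C13, and N21 is the ring neighbour of N17. The dihedral angle C18-C13-N17-N21 of compound Q is 101° in the transition state. C14-N11 of compound Q turns as well on the way. The path crests at a saddle point 5.6 kcal/mol above the start for compound Q. The end minus the start of compound Q is 0.9 kcal/mol, too little to call one the lower. Each molecule has one computed saddle point here, and more may exist.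

Now set the two paths side by side, each with its triazole at one end of the axis. Compound Q passes over a barrier 6.1 kcal/mol lower than that of compound P. Both figures come from the same calculation. The potential approximates ωB97M-V in def2-TZVPD.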